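The 2-pyridyl member is `c1ccc([C@H:5]([F:1])[CH2:4][SiH3:6])nc1>>[F:1][SiH3:6].c1ccc([CH:5]=[CH2:4])nc1`, and the 2-fluorophenyl member is `Fc1ccccc1[C@@H:5]([F:1])[CH2:4][SiH3:6]>>Fc1ccccc1[CH:5]=[CH2:4].[F:1][SiH3:6]`. Taken from left to right as drawn, each of the two reactions is a four-centre beta-elimination of a 2-substituted ethylsilane.

Take what the two share. On the left-hand side of each stands a single molecule with the same working chain: Si6 is bonded to C4, C4 to C5, and C5 carries F1, one hydrogen and a ring. On the right-hand side of each stand two molecules: fluorosilane, the same in both, and an alkene with its ring on C5. For the bench chemist the bookkeeping is short, and one account serves both reactions. The new bond is Si6-F1. Si6-C4 and C5-F1 are gone. C4-C5 rises to a double bond.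

The one group that changes is the ring on C5. In the 2-pyridyl member it is a pyridine ring, joined through the carbon next to its nitrogen. In the 2-fluorophenyl member it is a benzene ring with a fluorine on the carbon next to the point of attachment; this ring fluorine is a different atom from F1. On both sides of each reaction the ring is bonded directly to C5, an atom whose bonds change. The ring nitrogen sits further off, one atom removed from C5, and the ring fluorine two atoms removed.

Neither the kind of energy nor the medium changes: each number is an electronic reaction energy in the gas phase; at neither level is a structure relaxed again: reactants and products stand as optimised at B3LYP-D3(BJ)/def2-SVP; which member has the lower, that is the more negative, reaction energy is said only for differences above 1.0 kcal/mol; one definition serves both members: right-hand side less left-hand side, taken between the separate, relaxed molecules of the two sides. The 2-pyridyl member's reaction energy at B3LYP-D3(BJ)/def2-SVP amounts to -7.3 kcal/mol, the 2-fluorophenyl member's to -8.5 kcal/mol; the two differ by 1.2 kcal/mol, with the 2-fluorophenyl member the lower. At B3LYP-D3(BJ)/def2-TZVP the reaction energy of the 2-pyridyl member is -17.0 kcal/mol and that of the 2-fluorophenyl member -17.9 kcal/mol; neither is named as the lower, since 0.9 kcal/mol is too close to call. Subtracting the 2-pyridyl member's reaction energy from the 2-fluorophenyl member's gives the energy of a formal exchange: the 2-fluorophenyl member's reaction forwards, the 2-pyridyl member's backwards. As the level changes, the 2-pyridyl member's reaction energy shifts by -9.7 kcal/mol, the 2-fluorophenyl member's by -9.4 kcal/mol; the difference was -1.2 kcal/mol and becomes -0.9 kcal/mol: a change of 0.3 kcal/mol. For 188 counted pairs from 147 reactions of the class, a pair's difference changes by a median of 0.7 kcal/mol, against 5.2 kcal/mol for a reaction energy alone, both as sizes; in eight pairs out of ten the change is 1.3 kcal/mol or less; of 139 pairs with a lower member at B3LYP-D3(BJ)/def2-SVP, that member is still the lower at B3LYP-D3(BJ)/def2-TZVP in 123, the other one in 2, and the call is too close in 14; this pair was itself counted for the class. In the case of one more pair from this class, take the difference as it stands at B3LYP-D3(BJ)/def2-SVP and use that value at B3LYP-D3(BJ)/def2-TZVP: eight pairs out of ten stay within 1.3 kcal/mol; the ranking is kept in 123 of 139 ranked pairs; for a single reaction energy the median shift is 5.2 kcal/mol: at least twice a difference's 0.7 kcal/mol; whether either level is right in itself, these counts do not say. This pair's own difference changes by 0.3 kcal/mol between the two settings, within the rule's 1.3 kcal/mol; the 2-fluorophenyl member lies lower at B3LYP-D3(BJ)/def2-SVP, while at B3LYP-D3(BJ)/def2-TZVP no lower member can be named.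

How often such an estimate holds was counted on some computed cases of the class; for further cases it may hold less often.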